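On seeing `C[C@@H]1[C@@H](C(=O)N(C)C)[C@H:6]2[N:1]=[N:5][C@@H:3]1[CH:8]=[N:7]2>>C[C@@H]1[C@@H](C(=O)N(C)C)[CH:6]=[N:7][CH:8]=[CH:3]1.[N:5]#[N:1]` the forecaster thought the two-nitrogen bridge would leave as dinitrogen.

As drawn, from left to right, this step is a retro-Diels-Alder loss of dinitrogen from the bicyclic adduct of an azine and an alkene.

The reactant holds a six-membered ring with a bridge across it. That ring runs through C6, N7, C8, C3 and the two saturated carbons, one carrying the methyl group and the other the dimethylamide group. The methyl-bearing carbon is joined to C3, and the amide-bearing carbon is joined to C6. The nitrogens N1 and N5 form the bridge from C6 to C3. Reading the two sides of the drawing, C3-N5 and N1-C6 break, and N5-N1 ends up as the triple bond of dinitrogen. C6-N7 and C3-C8 rise to double bonds, and N7-C8 drops to a single bond.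

The forecaster reasoned that losing dinitrogen would make the step strongly downhill. It concluded that the transition state should come early. The forecaster argued that the two nitrogens were already doubly bonded, so the bonding should reorganise smoothly and keep the barrier down. Both carbon-nitrogen bonds should be stretched beyond their resting length at the transition state. The forecaster expected N1-C6 to stretch a little further than C3-N5, because neighbouring N7 should help the new double bond at C6.

What does the calculation make of all that? For anyone planning this step, geometry is the place to start, and energy can wait. The calculation locates a transition state with a single imaginary frequency of 504i cm-1. The reactant has a C3-N5 distance of 1.51 Å at the reactant end of the path and an N1-C6 distance of 1.51 Å. Moving up the path, the optimised structure shows a C3-N5 distance of 1.85 Å at the transition state. The forecast of 2.12 Å for C3-N5 is 0.27 Å longer than the calculated value. The other bridgehead bond comes with an N1-C6 distance of 1.80 Å. The forecast of 2.20 Å for N1-C6 is 0.40 Å longer than the calculated value. Put side by side, N1-C6 at the transition state, 1.80 Å, is shorter than C3-N5, 1.85 Å. The motion across the top involves both bonds: of the stretching of the two breaking bonds in the imaginary mode, C3-N5 makes up 52%, and of the stretching of the two breaking bonds in the imaginary mode, N1-C6 makes up 48%.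

Next, how far have the bonds come? One convention is needed here: bond orders are Wiberg bond orders in the IAO basis and charges are IAO charges, at B3LYP-D3(BJ)/def2-SVP. For the two breaking bonds, the bond order of C3-N5 at the transition state, 0.56, and that of N1-C6, 0.58, are about the same. The rest of the molecule is changing as well. The new bonding shows up as a bond order of 2.35 for N5-N1 at the transition state, a bond order of 1.28 for C6-N7 and a bond order of 1.26 for C3-C8, and the ring also carries a bond order of 1.56 for N7-C8.

Charge is worth a look too. On the bridge the calculation sets -0.09 e on N5 at the reactant end of the path beside -0.05 e on N5 at the transition state. The second bridge atom has -0.11 e on N1 at the reactant end of the path beside -0.06 e on N1 at the transition state. At the carbon ends the comparison sets -0.09 e on C3 at the reactant end of the path beside -0.10 e on C3 at the transition state. The other bridgehead has 0.05 e on C6 at the reactant end of the path beside 0.04 e on C6 at the transition state.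

Progress along the path comes next: C3-N5 has made 40% of its change in bond order, and N1-C6 has made 37% of its change in bond order. The two breaking bonds have made 39% of their change in bond order on average, with a synchronicity of 0.96 at the transition state. The blind forecast that the transition state would be early holds: the transition state is early. At the transition state, C3-N5 and N1-C6 are about equally far along. The path runs in one stage, and along the path C3-N5 and N1-C6 change together.

Last comes the question of energy. The ground rule is this: unless something else is named, an energy here is an electronic energy at ωB97M-V/def2-TZVP on geometries from B3LYP-D3(BJ)/def2-SVP in the gas phase, and a barrier is counted from the reactant at its lowest located minimum. For the overall change the calculation gives a -33.9 kcal/mol reaction energy in electronic energy between the separate, relaxed molecules of the two sides at ωB97M-V/def2-TZVP//B3LYP-D3(BJ)/def2-SVP in the gas phase. Getting across the transition state takes a barrier in electronic energy above the reactant at its lowest located minimum at ωB97M-V/def2-TZVP//B3LYP-D3(BJ)/def2-SVP in the gas phase that comes to 11.0 kcal/mol. The blind forecast of 22.0 kcal/mol for the barrier in electronic energy above the reactant at its lowest located minimum at ωB97M-V/def2-TZVP//B3LYP-D3(BJ)/def2-SVP in the gas phase lies 11.0 kcal/mol over the calculated value.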